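How high is the barrier of this one step? The step, with labels on the reacting atoms, is `[C@H:9]([C@H]1[C@H](NC(C)=O)[C@H](C=C(O1)C(=O)O)NC(=O)Nc1ccc(OC)cc1)(O)[C@@H](CO)O.c1ccc2C(=O)[N:8](C(c2c1)=O)[O:3]>>OC[C@H]([C:9](O)[C@H]1[C@H](NC(=O)C)[C@@H](NC(Nc2ccc(cc2)OC)=O)C=C(O1)C(=O)O)O.c1c2C(=O)[N:8](C(c2ccc1)=O)[OH:3]`.

The drawing shows a hydrogen atom transfer to the phthalimide N-oxyl radical.

What has to change? Read off the drawing, C9-H9 breaks and H9-O3 forms. As drawn, the unpaired electron sits on O3 in the reactant and on C9 in the product.

What surrounds these atoms? The substrate is built on a six-membered ring with one oxygen in it, and that ring carries a carboxylic acid group, an acetamido group and a urea arm ending in a methoxyphenyl group. C9 stands in the side chain of that ring, bonded to the ring carbon that bears the ring oxygen. It carries a hydroxyl group, H9 and another carbon with its own hydroxyl group. The phthalimide oxyl has a five-membered ring fused to a benzene ring. In it, O3 is the oxygen on N8, and N8 stands between two carbonyl groups.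

Where does H9 stand between C9 and O3 at the saddle? The calculation places it with an H9-O3 length of 1.24 Å and C9-H9 at 1.33 Å in the transition state. What are the lengths of these two bonds on the sides where they exist as drawn? The optimised minima have a C9-H9 length of 1.10 Å at the reactant end and H9-O3 at 0.98 Å at the product end.

N8-O3 is drawn as a single line on both sides. Does its length stay put? The computed structures have N8-O3 at 1.25 Å in the path's first minimum, N8-O3 at 1.32 Å in the transition state and N8-O3 at 1.36 Å at the path's product end.

Now the energies. For these, counting starts at the complex of the two partners, with gas-phase electronic energy. Both energies and geometries rest on OrbMol v2, which is a neural network potential. The potential approximates ωB97M-V/def2-TZVPD. A small network trained on related steps at the potential's target DFT level corrected each electronic energy.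

How high, then, is the barrier? The computation gives a 24.3 kcal/mol barrier. And where does the step finish? Its computed balance is a 3.3 kcal/mol reaction energy, between the two end minima, the products lying together as one complex. One conformer and arrangement of the partners was followed, and a lower one is not ruled out. Zero-point energy is left out of the electronic energies, while a hydrogen moves in this step. Not drawn is a hydrogen bond at all three points, from a hydroxyl hydrogen that stays on its atom to a carbonyl oxygen (two bonds from N8). The drawing leaves out a hydrogen bond from the former H9 to a carbonyl oxygen (five bonds from C9), present at the end.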